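`CC(=O)[N-:6][N+:5](C)=[CH2:2].COCC[C:1]#[CH:8]`

We have two bonds to make, C2-C8 and N6-C1, in the step on our board: `CC(=O)[N-:6][N+:5](C)=[CH2:2].COCC[C:1]#[CH:8]>>COCC[C:1]1=[CH:8][CH2:2][N:5](C)[N:6]1C(C)=O`. Alongside them, C2-N5 drops to a single bond and C8-C1 drops to a double bond. Let us read the partners. The methylene end C2 is doubly bonded to N5, which carries a formal plus charge and a methyl group. Its neighbour N6 carries a formal minus charge and the acetyl group. On the other partner, C8 is the terminal carbon with its hydrogen, and C1 bears the methoxyethyl chain. The new bonds pair C2 with C8 and N6 with C1. The product carries a five-membered ring.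

As drawn, from left to right, this step is a 1,3-dipolar cycloaddition of an azomethine imine to an alkyne.

How high is the climb to the saddle point? One saddle point can carry several numbers, so which number are we quoting? How far does each kind of energy place it? What do other levels give on the same geometries, and what does a continuum medium do?

Before any number, we fix the setting, unless another is named: electronic energy, ωB97M-V/def2-TZVP//B3LYP-D3(BJ)/def2-SVP, the gas phase, with a barrier measured from the separated molecules. The calculation gives a barrier of 15.5 kcal/mol at ωB97M-V/def2-TZVP//B3LYP-D3(BJ)/def2-SVP in the gas phase, in electronic energy, above the separated molecules.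

Now we walk through the kinds of energy. With vibrations at their lowest level counted in, we have a barrier of 16.5 kcal/mol at ωB97M-V/def2-TZVP//B3LYP-D3(BJ)/def2-SVP in the gas phase, in electronic energy with zero-point energy, above the separated molecules. Enthalpy brings a barrier of 16.0 kcal/mol at ωB97M-V/def2-TZVP//B3LYP-D3(BJ)/def2-SVP in the gas phase, in enthalpy, above the separated molecules. Free energy brings a barrier of 29.3 kcal/mol at ωB97M-V/def2-TZVP//B3LYP-D3(BJ)/def2-SVP in the gas phase, in free energy (harmonic, 1 atm), above the separated molecules.

What about the soft vibrations? The treatment of low modes after Grimme gives each vibration an entropy between that of a harmonic oscillator and that of a free rotor, nearer the rotor the softer the vibration, and it leaves zero-point energy and enthalpy harmonic. That treatment yields a barrier of 30.1 kcal/mol at ωB97M-V/def2-TZVP//B3LYP-D3(BJ)/def2-SVP in the gas phase, in free energy (low modes after Grimme, 1 atm), above the separated molecules.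

Next we change the standard state. The harmonic treatment now yields a barrier of 27.4 kcal/mol at ωB97M-V/def2-TZVP//B3LYP-D3(BJ)/def2-SVP in the gas phase, in free energy (harmonic, 1 M), above the separated molecules. The low-mode treatment yields a barrier of 28.2 kcal/mol at ωB97M-V/def2-TZVP//B3LYP-D3(BJ)/def2-SVP in the gas phase, in free energy (low modes after Grimme, 1 M), above the separated molecules.

Let us turn to the levels of theory. Keeping the structures of the saddle point and of the minima on both sides as B3LYP-D3(BJ)/def2-SVP gave them, the barrier in electronic energy above the separated molecules in the gas phase is 9.7 kcal/mol at B3LYP-D3(BJ)/def2-SVP, 13.4 kcal/mol at B3LYP-D3(BJ)/def2-TZVP, 14.5 kcal/mol at M06-2X/6-311+G(d,p), 12.5 kcal/mol at ωB97X-D/def2-SVP and 15.5 kcal/mol at ωB97M-V/def2-TZVP.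

We take the geometry's own level as our reference. On that footing, from B3LYP-D3(BJ)/def2-SVP to B3LYP-D3(BJ)/def2-TZVP//B3LYP-D3(BJ)/def2-SVP the barrier, counted from the separated molecules, rises by 3.7 kcal/mol; both barriers are in electronic energy in the gas phase. Next on the board, from B3LYP-D3(BJ)/def2-SVP to M06-2X/6-311+G(d,p)//B3LYP-D3(BJ)/def2-SVP the barrier, counted from the separated molecules, rises by 4.8 kcal/mol; both barriers are in electronic energy in the gas phase. Then, from B3LYP-D3(BJ)/def2-SVP to ωB97X-D/def2-SVP//B3LYP-D3(BJ)/def2-SVP the barrier, counted from the separated molecules, rises by 2.8 kcal/mol; both barriers are in electronic energy in the gas phase.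

Last come the continuum media. We begin with the polar entry, where at B3LYP-D3(BJ)/def2-SVP, in electronic energy, a conductor-like polarizable continuum model of acetonitrile in place of the gas phase raises the barrier, counted from the separated molecules, by 1.8 kcal/mol. Its partner entry reads the same way: at B3LYP-D3(BJ)/def2-SVP, in electronic energy, the SMD (solvation model based on density) continuum model of acetonitrile in place of the gas phase raises the barrier, counted from the separated molecules, by 1.3 kcal/mol. We go on to the other medium, where at B3LYP-D3(BJ)/def2-SVP, in electronic energy, a conductor-like polarizable continuum model of toluene in place of the gas phase raises the barrier, counted from the separated molecules, by 1.1 kcal/mol. The final entry is this one: at B3LYP-D3(BJ)/def2-SVP, in electronic energy, the SMD (solvation model based on density) continuum model of toluene in place of the gas phase moves the barrier, counted from the separated molecules, by 0.7 kcal/mol: the two values count as about the same.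

Where does the step lead? It carries a reaction energy of -51.6 kcal/mol at B3LYP-D3(BJ)/def2-SVP in the gas phase, in electronic energy, between the minima at the two ends of the path. It also carries a reaction energy of -53.0 kcal/mol at ωB97M-V/def2-TZVP//B3LYP-D3(BJ)/def2-SVP in the gas phase, in electronic energy, between the minima at the two ends of the path.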